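Which bonds change when this nitrone meets this alkyne, and how high is the barrier of the step?

Start with what sits on and next to the reacting atoms in the reaction as drawn: `C=CC[N+:2](=[CH2:4])[O-:7].CCO[C:6]#[CH:9]>>C=CC[N:2]1[CH2:4][C:6](OCC)=[CH:9][O:7]1`. As drawn, from left to right, this step is a 1,3-dipolar cycloaddition of a nitrone to an alkyne.

Take the left-hand molecule, `C=CC[N+:2](=[CH2:4])[O-:7]`. N2 carries the formal positive charge and has three neighbours: the methylene carbon of an allyl chain, the oxygen O7, and the carbon C4, to which it is double-bonded. O7 carries the formal negative charge and has N2 as its one neighbour. C4 is a bare methylene end, with two hydrogens and no substituent. The carbon-carbon double bond of the allyl chain has no part in the bonds that change.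

The other molecule, `[CH:9]#[C:6]OCC`, is a terminal alkyne, with C6 and C9 joined by a triple bond. C6 bears the ethoxy group through its oxygen, and C9 bears one hydrogen.

Now the changes. The methylene end C4 bonds to C6, the alkyne carbon with the ethoxy group, and C4-C6 is a new bond. O7 bonds to C9, the alkyne carbon with the hydrogen, and O7-C9 is a new bond as well. C4-N2 drops to a single bond, and C6-C9 drops to a double bond.

What is new in the product, `C=CC[N:2]1[CH2:4][C:6](OCC)=[CH:9][O:7]1`, is a five-membered ring of N2, C4, C6, C9 and O7, in which the ethoxy group stands on the ring's double bond at C6 and N2, now neutral, bears the allyl chain.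

Both barriers are electronic energies in the gas phase, counted from the separated molecules, on geometries from B3LYP-D3(BJ)/def2-SVP. 8.4 kcal/mol at B3LYP-D3(BJ)/def2-SVP, 13.2 kcal/mol at ωB97M-V/def2-TZVP: this step's barrier moves by +4.8 kcal/mol between the two. The 194 steps of its class computed alike show +4.8 kcal/mol in the median for that change, eight of ten between +3.5 kcal/mol and +5.6 kcal/mol: this step lies inside that span. Add the class's median to a barrier at B3LYP-D3(BJ)/def2-SVP: in eight of ten or more of these steps the sum lay within 1.3 kcal/mol of the barrier at ωB97M-V/def2-TZVP; on a next step of the class allow for as much. For this step the sum is 13.2 kcal/mol and the barrier at ωB97M-V/def2-TZVP 13.2 kcal/mol: 0.0 kcal/mol apart, within the allowance.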